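`c1coc([N+:9]([BH3-:4])=[CH2:3])c1`

A furan ring sits on the nitrogen N9, joined through the ring carbon next to the ring oxygen; C3 is a methylene end, and B4 carries three hydrogens, H4 among them. As drawn, the whole step reads `c1coc([N+:9]([BH3-:4])=[CH2:3])c1>>c1coc([N:9]([BH2:4])[CH3:3])c1`. The step drawn here, read from left to right, is a hydride shift from boron to carbon in the Lewis adduct of a borane and an imine. The step starts from the Lewis adduct of the borane and the imine, and the B-N bond stays; the saddle point and the path are computed here for that adduct alone, in the gas phase. The left side is a single molecule, `[BH3-:4][N+:9](=[CH2:3])c1ccco1`, with a formal plus charge on N9, a formal minus charge on B4, and a double bond joining C3 to N9. The right side is a single molecule as well, `[BH2:4][N:9]([CH3:3])c1ccco1`, and it carries no formal charges. New on the product side is H4-C3, which turns the methylene end into a methyl group on N9. Gone is B4-H4, which leaves B4 with two hydrogens. C3-N9 drops to a single bond. In this class one molecule becomes another; each reaction energy is the difference between the reactant and the product, each at its lowest located minimum: what the product side has, less what the reactant side has; a single level serves throughout, B3LYP-D3(BJ)/def2-SVP in the gas phase, for geometries and harmonic frequencies too. In electronic energy the reaction energy is -31.2 kcal/mol, with zero-point energy -29.2 kcal/mol: this step's correction comes to +2.0 kcal/mol. Zero-point energy is what vibrations hold even at absolute zero; as many molecules leave as entered, and what changes is how stiff the vibrations are. Class aside, over 14,077 computed steps in which one molecule becomes another, none larger than 26 non-hydrogen atoms, the corrections have their median at 0.0 kcal/mol; -0.9 kcal/mol to +1.8 kcal/mol holds four in five; for any such step of a class not counted here the electronic reaction energy stands as the estimate; margin 1.8 kcal/mol. The 90 steps counted for this class have their median correction at +1.8 kcal/mol, and four in five of the corrections lie between +1.1 kcal/mol and +2.8 kcal/mol; the step told here stands inside that range. For a further step of the class: add 1.8 kcal/mol to its electronic reaction energy to obtain the one with zero-point energy; margin 1.0 kcal/mol, as far as that range reaches from the median; such a margin covers the correction alone and says nothing of how accurate either reaction energy is. This step by the coarser rule: -31.2 kcal/mol unchanged, against -29.2 kcal/mol from the calculation, a gap of 2.0 kcal/mol, outside that rule's margin of 1.8 kcal/mol. The class's rule yields -31.2 kcal/mol plus 1.8 kcal/mol, that is -29.4 kcal/mol, and leaves 0.2 kcal/mol to the computed -29.2 kcal/mol: inside the class's margin of 1.0 kcal/mol; here the class's rule comes nearer.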